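`Fc1cccc([C:9](=[O:3])[N-:5][N+:8]#[C:7]c2ccccc2)c1`

The bonds to account for are C7-O3, N5-C9, C7-N8 and C9-O3, in the reaction `Fc1cccc([C:9](=[O:3])[N-:5][N+:8]#[C:7]c2ccccc2)c1>>Fc1cccc(-[c:9]2[o:3][c:7](-c3ccccc3)[n:8][n:5]2)c1`. The step drawn here, read from left to right, is a ring closure of an N-acyl nitrile imine to a 1,3,4-oxadiazole.

The reactant `[O:3]=[C:9]([N-:5][N+:8]#[C:7]c1ccccc1)c1cccc(F)c1` is one neutral molecule with two formal charges on adjacent nitrogen atoms: N5 carries the negative charge and N8 the positive one. Its backbone is an open chain of five heavy atoms, running O3, C9, N5, N8, C7, with O3 and C7 at its two ends. O3 is a carbonyl oxygen, doubly bonded to C9. Besides O3 and N5, C9 carries a phenyl ring with a fluorine atom in the meta position. N5 has two neighbours, C9 and N8, and bears no hydrogen. N8 also has two neighbours, N5 and C7, and likewise bears no hydrogen. C7 is triply bonded to N8 and carries an unsubstituted phenyl ring.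

Of the four bonds, C7-O3 is the one absent from the reactant. It joins the two ends of the chain, so a ring closes. As drawn, no bond breaks: the other three link atoms that stay bonded to each other, and each of them changes in order. C9-O3 drops to a single bond. N5-C9 rises to a double bond. C7-N8, a triple bond in the reactant, drops to a double bond.

The product `Fc1cccc(-[c:9]2[n:5][n:8][c:7](-c3ccccc3)[o:3]2)c1` is an isomer of the reactant and carries no formal charge. New in it is a five-membered ring of one oxygen, two nitrogen and two carbon atoms, in which O3 bears both C7 and C9, while each of these two carbons keeps its own phenyl ring as a substituent.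

B3LYP-D3(BJ)/def2-SVP for energies, geometries and harmonic frequencies alike, an ideal gas at 298.15 K and 1 atm; in this class one molecule passes through the saddle point, and barriers count from the reactant at its lowest located minimum. From electronic to Gibbs free energy a barrier adds three changes: zero-point energy, thermal enthalpy, and entropy times minus the temperature. 6.6 kcal/mol in electronic energy, 7.3 kcal/mol in free energy: a correction of +0.7 kcal/mol. One molecule keeps its translation and nearly all its rotation: the entropy term alone comes to +1.7 kcal/mol. Over 97 counted reactions of the class: a median of +0.8 kcal/mol, +0.4 kcal/mol to +1.4 kcal/mol for four in five; here it lies inside that range. Adding 0.8 kcal/mol to the electronic barrier of each of these reactions gave the one in free energy to within 0.6 kcal/mol in at least four cases in five: the margin to keep. 6.6 kcal/mol plus 0.8 kcal/mol makes 7.4 kcal/mol; computed: 7.3 kcal/mol; the gap, 0.1 kcal/mol, lies inside the margin.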